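`C[C:7](N)=[O:4].[H]/[N:8]=[CH:2]\N`

On the drawing, C7 is a carbonyl carbon carrying a methyl group and an amino group beside its double bond to O4, and C2 is an amidine carbon carrying one hydrogen and an amino group beside its double bond to N8, which itself carries one hydrogen: `C[C:7](N)=[O:4].[H]/[N:8]=[CH:2]\N>>C[C:7]1(N)[O:4][CH:2](N)[NH:8]1`. A carbon-nitrogen bond forms, a carbon-oxygen bond forms, a carbon-nitrogen double bond becomes a single bond and a carbon-oxygen double bond becomes a single bond: this step and the other members of its class, steps that start from two molecules, taken from a public data set and computed anew, share this pattern of bonds. For the class it counts which bonds change and which of them share an atom, nothing else in the molecules; no member has more than 9 non-hydrogen atoms. The molecule `C[C:7](N)=[O:4]` is acetamide, and `[H]/[N:8]=[CH:2]\N` is formamidine. Two bonds form between these two molecules. Nitrogen N8 of formamidine attaches to the amide carbon, and C7-N8 forms. Oxygen O4 of acetamide attaches to the amidine carbon, and O4-C2 forms. C7-O4 drops to a single bond, and C2-N8 drops to a single bond. The two molecules end up as one: `C[C:7]1(N)[NH:8][CH:2](N)[O:4]1` is a ring of four atoms, two carbons, one oxygen and one nitrogen. In this product C7 bears the methyl group and the amino group along with O4 and N8, and C2 bears its hydrogen and its amino group along with the same two ring atoms. C7 and C2 now each have four single bonds. O4 now stands between these two carbons, and N8 stands between them too and still carries its hydrogen. The geometries come from B3LYP-D3(BJ)/def2-SVP; the barriers, electronic energies in the gas phase, count from the separated molecules. This step's barrier reads 37.6 kcal/mol at B3LYP-D3(BJ)/def2-SVP and 37.0 kcal/mol at ωB97M-V/def2-TZVP, a move by -0.6 kcal/mol. Among the 88 steps of its class computed alike the median move is +1.0 kcal/mol; between -0.4 kcal/mol and +2.4 kcal/mol lie eight of ten: this step lies under the lower end of that span. Here the allowance outweighs the class's median move, +1.0 kcal/mol; for a next step of this class computed alike, add the class's median to its barrier at B3LYP-D3(BJ)/def2-SVP and allow 1.4 kcal/mol either way for the barrier at ωB97M-V/def2-TZVP: it held in eight of ten or more of these steps. Left as it stands, this step's 37.6 kcal/mol at B3LYP-D3(BJ)/def2-SVP lies 0.6 kcal/mol from its barrier at ωB97M-V/def2-TZVP; the sum with the median, 38.6 kcal/mol, is 1.6 kcal/mol off, outside the allowance; here the barrier at B3LYP-D3(BJ)/def2-SVP taken as it is lies nearer than the sum. This step belongs to the 88 steps counted.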